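What did the forecaster have in hand, and what was kept from it? It had the two drawn structures, the list of bonds that change, and the name of the method. It had no length, no bond order, no energy. Everything it said about the saddle point had to come from the drawing.

The drawing itself is quickly read. The reactant `C[C:4](=[O:3])C[CH2:9]O` is an open chain with a ketone group at one end and a hydroxyl group at the other. C4 is the carbonyl carbon, bearing a methyl group and the oxygen O3. C9 is the carbon that carries the hydroxyl group, and H9 is one of its hydrogens. One methylene group lies between C4 and C9. In the product `C[C:4]1([OH:3])C[CH:9]1O` a three-membered ring of carbons has closed. For that, C9-C4 forms, O3-H9 forms, C9-H9 breaks, and C4-O3 drops to a single bond. The whole change is `C[C:4](C[CH2:9]O)=[O:3]>>C[C:4]1([OH:3])C[CH:9]1O`. At the saddle point the reacting atoms C4, O3, H9 and C9 make up a ring of four atoms.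

How high did the forecaster think the climb would be? The forecaster reasoned that a hydrogen carried across so short a bridge would have poor orbital alignment. It thought that such shifts should be costly even when nothing is lost in energy overall. The forecaster argued that the closing of a small ring would add to the cost. The methyl group on C4 and the hydroxyl group on C9 were expected to help only slightly. From this it guessed its barrier.

And the look of the transition state? The forecaster assumed that the product would lie above the reactant in energy. It reasoned that the saddle point should therefore be late. The forecaster pictured a hydrogen that would already have travelled toward the oxygen, and it expected a stretched bond from C9 to H9 beside a forming bond to O3 that would still be longer than a finished one.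

What has to be known first is where the hydrogen stands. In the reactant minimum the optimised structure has C9-H9 at 1.11 Å at the reactant end of the path. At the saddle point the same bond appears as C9-H9 at 1.59 Å at the transition state. On this distance, the forecast of 1.45 Å for C9-H9 came out 0.14 Å too short, which counts as a hit.

Where is the hydrogen with respect to the oxygen? The computed geometry shows O3-H9 at 1.37 Å, against O3-H9 at 0.97 Å at the product end of the path. The blind forecast of 1.30 Å for O3-H9 at the transition state came out 0.07 Å too short, which counts as a hit.

The carbon-carbon contact is the third thing to ask about. The calculation places C9-C4 at 1.78 Å, and the closed ring has C9-C4 at 1.51 Å at the product end of the path.

Lengths alone do not tell how much of each bond is there. For that a convention is needed: charges are IAO charges and bond orders are Wiberg bond orders in the IAO basis, at B3LYP-D3(BJ)/def2-SVP. By this count, C9-H9 has covered 81% of the way to its product bond order at the transition state. For the new bond to oxygen, O3-H9 has covered 27% of the way to its product bond order. For the ring closure, C9-C4 has covered 51% of the way to its product bond order. Over these bonds, the three forming and breaking bonds have made 53% of their change in bond order on average. As to the place of the saddle point on the path, the blind forecast that the transition state would be late does not hold: the transition state is central.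

Does charge move with the hydrogen? H9 carries a charge of 0.10 e on H9 at the reactant end of the path and a charge of 0.37 e on H9 at the transition state. On the oxygen the calculation finds a charge of -0.41 e on O3 at the reactant end of the path and a charge of -0.65 e on O3 at the transition state.

What remains is the energy, and an energy needs its terms stated: the level is M06-2X/def2-TZVP//B3LYP-D3(BJ)/def2-SVP in the gas phase and the energies are given in electronic energy, unless something else is named; a barrier is counted from the minimum at the reactant end of the path. How do the two ends of the path compare? The computation yields a reaction energy in electronic energy between the minima at the two ends of the path at M06-2X/def2-TZVP//B3LYP-D3(BJ)/def2-SVP in the gas phase that comes to 21.6 kcal/mol. How high is the saddle point between them? The ring of four atoms costs a 95.5 kcal/mol barrier in electronic energy above the minimum at the reactant end of the path at M06-2X/def2-TZVP//B3LYP-D3(BJ)/def2-SVP in the gas phase. Against that number, the blind forecast of 70.0 kcal/mol for the barrier in electronic energy above the minimum at the reactant end of the path at M06-2X/def2-TZVP//B3LYP-D3(BJ)/def2-SVP in the gas phase came out 25.5 kcal/mol too low.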